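You have two bonds to make in `CC(=O)/[CH:8]=[N+:3](/C)[O-:2].O=[N+]([O-])[CH:9]=[CH2:4]>>CC(=O)[C@H:8]1[N:3](C)[O:2][C@H:9]([N+](=O)[O-])[CH2:4]1`, C8-C4 and O2-C9, and none of the drawn bonds breaks outright. As drawn, from left to right, this step is a 1,3-dipolar cycloaddition of a nitrone to an alkene.

So what are you looking at? On the left stands the nitrone `CC(=O)/[CH:8]=[N+:3](/C)[O-:2]`. Its carbon C8 carries one hydrogen and an acetyl group, and a double bond joins it to N3. What sits at N3? A methyl group, a formal positive charge and O2, which carries the formal negative charge. The alkene is `O=[N+]([O-])[CH:9]=[CH2:4]`. Its C9 carries one hydrogen and the nitro group, and its other carbon, C4, is a methylene end with two hydrogens.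

Now take the changes one at a time. The new bond C8-C4 forms between the carbon of the nitrone and the methylene end of the alkene. The new bond O2-C9 forms between the oxygen of the nitrone and the carbon that carries the nitro group. What happens to the two double bonds? C8-N3 drops to a single bond, and C4-C9 drops to a single bond. And N3-O2? It is drawn as a single bond on each side of the arrow. At the saddle point the reacting atoms form a ring of five atoms, and the shape of this transition state is endo, with the acetyl carbonyl group s-trans to the C8-N3 double bond.

What is new in the product `CC(=O)[C@H:8]1[N:3](C)[O:2][C@H:9]([N+](=O)[O-])[CH2:4]1`? It has a five-membered ring closed by C8-C4 and O2-C9. N3 and O2 now carry no formal charge, and C8 and C9 are stereocentres as drawn.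

The geometries come from B3LYP-D3(BJ)/def2-SVP; the barriers, electronic energies in the gas phase, count from the separated molecules. At B3LYP/def2-SVP this step's barrier is 11.7 kcal/mol, at B3LYP-D3(BJ)/def2-SVP 3.5 kcal/mol: a move by -8.2 kcal/mol. The 299 steps of its class computed alike show -8.6 kcal/mol in the median for that change, eight of ten between -10.1 kcal/mol and -7.3 kcal/mol: this step lies inside that span. Add the class's median to a barrier at B3LYP/def2-SVP: in eight of ten or more of these steps the sum lay within 1.5 kcal/mol of the barrier at B3LYP-D3(BJ)/def2-SVP; on a next step of the class allow for as much. For this step too the sum came within the allowance: 3.1 kcal/mol, 0.4 kcal/mol from its barrier at B3LYP-D3(BJ)/def2-SVP; with nothing added the two barriers lie 8.2 kcal/mol apart; this step is itself among the 299 steps counted.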